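What changes, bond by bond, in the step `C[C:1](=[CH2:7])[CH-:5][N+:3](c1c(F)c(F)c(F)c(F)c1F)=[CH2:4]>>C[C:1]1=[CH:5][N:3](c2c(F)c(F)c(F)c(F)c2F)[CH2:4][CH2:7]1`, what does its transition state look like, and how high is its barrier?

C4-C7 is the one bond that forms, and the drawing shows no bond that breaks. N3-C4 drops to a single bond, C1-C7 drops to a single bond, and C5-C1 rises to a double bond. The step drawn here, read from left to right, is a 1,5-electrocyclisation of a C-vinyl azomethine ylide.

C4 and C7 are the two methylene ends of a chain that runs through N3, C5 and C1, and neither end bears a substituent. C1 carries a methyl group and N3 carries the pentafluorophenyl ring. The formal positive charge stands on N3 and the formal negative charge on C5. The product holds a five-membered ring with nitrogen in it.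

Three questions are open. How long is the forming bond at the transition state? How far has it come, and where do the other three bonds stand? Where between reactant and product does the saddle point lie?

The optimised transition state has C4-C7 measuring 2.55 Å at the transition state, and the path ends with C4-C7 measuring 1.55 Å at the product end of the path. The charges are IAO charges and the bond orders are of Wiberg's kind, in the IAO basis, at B3LYP-D3(BJ)/def2-SVP. The new bond stands at a C4-C7 bond order of 0.41 at the transition state, and C4-C7 has made 29% of its change in bond order. The bonds of the chain carry an N3-C4 bond order of 1.26, a C5-C1 bond order of 1.44 and a C1-C7 bond order of 1.46.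

Do the two methylene ends differ in charge on the way there? The calculation places a charge of -0.33 e on C4 at the reactant end of the path, beside a charge of -0.35 e on C7. Next come a charge of -0.28 e on C4 at the transition state and a charge of -0.34 e on C7. This is an early transition state, and along the path the bonds change in one stage.

How high is the step, and where does it end? Unless something else is named, an energy here is an electronic energy at ωB97M-V/def2-TZVP on geometries from B3LYP-D3(BJ)/def2-SVP in the gas phase, and a barrier is counted from the reactant at its lowest located minimum. The climb to this saddle point comes out as an 8.2 kcal/mol barrier in electronic energy above the reactant at its lowest located minimum at ωB97M-V/def2-TZVP//B3LYP-D3(BJ)/def2-SVP in the gas phase. For the step as a whole, the calculation gives a -51.8 kcal/mol reaction energy in electronic energy between the separate, relaxed molecules of the two sides at ωB97M-V/def2-TZVP//B3LYP-D3(BJ)/def2-SVP in the gas phase.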